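`COC(=O)[C:1]#[N+:9][O-:5].CN(c1ccccc1)[C:2]#[N:6]`

Notes to self on this step. The ring to keep in view has five atoms: C1, N9, O5, C2 and N6. The reaction as drawn: `COC(=O)[C:1]#[N+:9][O-:5].CN(c1ccccc1)[C:2]#[N:6]>>COC(=O)[c:1]1[n:9][o:5][c:2](N(C)c2ccccc2)[n:6]1`. The step drawn here, read from left to right, is a 1,3-dipolar cycloaddition of a nitrile oxide to a cyano group. Partner A is `COC(=O)[C:1]#[N+:9][O-:5]`, which bears C1, O5 and N9, and partner B is `CN([C:2]#[N:6])c1ccccc1`, which bears C2 and N6.

Start with what the drawing gives. In partner A, C1 is triply bonded to N9 and carries the ester group. N9 has the formal plus charge and O5, attached to N9, has the formal minus charge. In partner B, C2 is triply bonded to N6, and C2 also carries a nitrogen with a methyl group and a phenyl group. Two bonds form, C1-N6 and O5-C2, and these close the ring. The triple bonds of the two partners end up as bonds inside that ring.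

Things to settle: does anything sit between the two ends of the path? Which new bond moves first? Where between the partners and the ring does the saddle point lie? How high is it, and what does bending each partner cost?

Along the way from the partners to the ring, the path has a single stage. Now the geometry. The saddle point shows 1.99 Å for C1-N6 and 2.54 Å for O5-C2 at the transition state. The finished ring has C1-N6 measuring 1.37 Å at the product end of the path and O5-C2 measuring 1.35 Å.

Next, the bonding. Charges are IAO charges and bond orders are Wiberg bond orders in the IAO basis, at B3LYP-D3(BJ)/def2-SVP. As for the sequence, along the path C1-N6 changes before O5-C2. The saddle point has C1-N6 with a bond order of 0.33 at the transition state and O5-C2 with a bond order of 0.13. The old bonds of the partners appear there as N9-O5 with a bond order of 1.41, C1-N9 with a bond order of 2.05 and N6-C2 with a bond order of 2.49. In terms of progress, C1-N6 has covered 27% of the way to its product bond order, and O5-C2 has covered 12% of the way to its product bond order. On average the two forming bonds stand at 19% of their change in bond order. Placing it on the path, the saddle point is early.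

Only now the energies. Unless something else is named, an energy here is an electronic energy at ωB97M-V/def2-TZVP on geometries from B3LYP-D3(BJ)/def2-SVP in the gas phase and a barrier is counted from the complex of the two partners. The climb comes out as a 21.2 kcal/mol barrier at ωB97M-V/def2-TZVP//B3LYP-D3(BJ)/def2-SVP in the gas phase, in electronic energy, above the complex of the two partners.

What does it take to bend each partner into shape? The electronic distortion energy of partner B at B3LYP-D3(BJ)/def2-SVP in the gas phase, 2.8 kcal/mol, is smaller than that of partner A, 17.8 kcal/mol. Once bent, the two partners meet with an electronic interaction energy of -11.7 kcal/mol between the two distorted partners at the transition state at B3LYP-D3(BJ)/def2-SVP in the gas phase.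

Which partner hands electrons to which? Compare the two frontier pairings: the gap from the HOMO of partner B to the LUMO of partner A at B3LYP-D3(BJ)/def2-SVP, 4.4 eV, is smaller than the gap from the HOMO of partner A to the LUMO of partner B at B3LYP-D3(BJ)/def2-SVP, 7.1 eV.

And where does the step end, once the ring is closed? The calculation finishes the path with a -56.5 kcal/mol reaction energy at ωB97M-V/def2-TZVP//B3LYP-D3(BJ)/def2-SVP in the gas phase, in electronic energy, between the minima at the two ends of the path.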